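`CC[C:7]#[N+:6][CH2-:4].COC[CH:2]=[CH2:9]`

Two bonds have to be made here, C7-C9 and C4-C2, each joining a carbon of one molecule to a carbon of the other, and C9-C2 drops to a single bond in the same step. No bond breaks as drawn. The whole change, with labels on the reacting atoms, is `CC[C:7]#[N+:6][CH2-:4].COC[CH:2]=[CH2:9]>>CC[C:7]1=[N:6][CH2:4][C@@H:2](COC)[CH2:9]1`.

One molecule, `CC[C:7]#[N+:6][CH2-:4]`, is an open chain with three reacting atoms. C4 is a methylene carbon with a formal negative charge. It is bonded to N6, which has a formal positive charge and a triple bond to C7. C7 carries an ethyl group, the one substituent of this molecule.

The other molecule, `COC[CH:2]=[CH2:9]`, is an ether with a carbon-carbon double bond at one end. C9 is the methylene end of that double bond, with two hydrogens and no substituent. C2 is the other carbon of the double bond, with one hydrogen and a methoxymethyl group. The methylene of that group joins C2 to the ether oxygen, and a methyl group completes the ether.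

The product, `CCC1=NC[C@@H](COC)C1`, is a five-membered ring with one nitrogen atom and one carbon-nitrogen double bond, and it has no formal charges. With labels it is `CC[C:7]1=[N:6][CH2:4][C@@H:2](COC)[CH2:9]1`. Going round the ring from the nitrogen, the atoms run N6, C4, C2, C9, C7 and back to N6. The carbon-nitrogen double bond stands where the first molecule had its triple bond. C4 and C9 are now ring methylene groups. The ethyl group stays on C7, next to N6. The methoxymethyl group stays on C2, which lies between C4 and C9 and is the one stereocentre drawn in the product. Both groups stand outside the ring.

This reaction's class has a card, which rests on 30 reactions of our own computing; each is, as drawn, a 1,3-dipolar cycloaddition of a nitrile ylide to an alkene, and has a path that joins its two ends; all of them are computed here along the path that bonds the substituted carbon of the alkene to the ylide carbon of the dipole, and pair a nitrile ylide with a 1,1-disubstituted alkene or a monosubstituted alkene. At ωB97M-V/def2-TZVP//B3LYP-D3(BJ)/def2-SVP in the gas phase, all energies are electronic; a barrier counts from the separated molecules. On the card the middle eight tenths of the barriers run from -1.1 kcal/mol to 11.5 kcal/mol, around a median of 5.5 kcal/mol. How far such an estimate carries, the members show: left out in turn and given the median of the others, they are missed by 4.8 kcal/mol on the mean; for 17% of them the estimate lies within two kcal/mol. Made without this reaction, the estimate is 5.0 kcal/mol. The barrier from the calculation itself is 6.0 kcal/mol. That lies inside the span of the card's middle eight tenths. At 1.0 kcal/mol too low, the estimate's miss is smaller than the card's mean error of 4.8 kcal/mol. At the saddle point, for C7-C9 the card's middle eight tenths run from 2.30 Å to 2.39 Å, the card's estimate is 2.34 Å, the calculated length 2.40 Å; for C4-C2 the card's middle eight tenths run from 2.47 Å to 2.79 Å, the card's estimate is 2.59 Å, the calculated length 2.55 Å. The saddle point is early, judged by how far the bond changes have come.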